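`COC(=O)[N-:3]/[N+:9](C)=[N:4]/C.c1coc([C:6]#[CH:2])n1>>COC(=O)[N:3]1[N:9](C)[N:4](C)[C:6](c2ncco2)=[CH:2]1`

`COC(=O)[N-:3]/[N+:9](C)=[N:4]/C.c1csc([C:6]#[CH:2])c1>>COC(=O)[N:3]1[N:9](C)[N:4](C)[C:6](c2cccs2)=[CH:2]1`

Taken from left to right as drawn, the one reaction is a 1,3-dipolar cycloaddition of an azimine to an alkyne and so is the other.

The oxazol-2-yl member and the 2-thienyl member have the same azimine on the left-hand side, `COC(=O)[N-:3]/[N+:9](C)=[N:4]/C`: a chain of three nitrogen atoms with N9 in the middle. N3 carries the methoxycarbonyl group and a formal negative charge, N9 a methyl group and a formal positive charge, and N4 a methyl group and a double bond to N9. Beside the azimine stands a terminal alkyne, `c1coc([C:6]#[CH:2])n1` in the oxazol-2-yl member and `c1csc([C:6]#[CH:2])c1` in the 2-thienyl member, with C2 as its terminal carbon and C6 as its inner carbon. The right-hand side of each member is one molecule, `COC(=O)[N:3]1[N:9](C)[N:4](C)[C:6](c2ncco2)=[CH:2]1` for the oxazol-2-yl member and `COC(=O)[N:3]1[N:9](C)[N:4](C)[C:6](c2cccs2)=[CH:2]1` for the 2-thienyl member, with a five-membered ring of N3, N9, N4, C6 and C2. In both members two bonds form, N4-C6 and N3-C2. The N4-N9 double bond drops to a single bond. C6-C2 is drawn triple on the left-hand side and double on the right-hand side, and the formal charges on N3 and N9 are gone. No atoms bonded on the left-hand side stand unbonded on the right-hand side. The one group that is changed is the ring on C6, oxazol-2-yl in one member and 2-thienyl in the other. On both sides it sits directly on C6, an atom whose bonds change. Its point of attachment is a ring carbon, which lies between oxygen and nitrogen in the oxazol-2-yl group and next to sulfur in the 2-thienyl group.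

One definition serves both members: right-hand side less left-hand side, taken between the separate, relaxed molecules of the two sides; which member has the lower, that is the more negative, reaction energy is said only for differences above 1.0 kcal/mol; at neither level is a structure relaxed again: reactants and products stand as optimised at B3LYP-D3(BJ)/def2-SVP; neither the kind of energy nor the medium changes: each number is an electronic reaction energy in the gas phase.

At B3LYP-D3(BJ)/def2-SVP, -70.9 kcal/mol is computed as the reaction energy of the oxazol-2-yl member, -66.1 kcal/mol as that of the 2-thienyl member, so that the oxazol-2-yl member lies 4.8 kcal/mol lower.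

At ωB97M-V/def2-TZVP the oxazol-2-yl member shows a reaction energy of -68.7 kcal/mol, the 2-thienyl member one of -64.5 kcal/mol; the difference comes to 4.2 kcal/mol, and the lower value belongs to the oxazol-2-yl member.

The difference, the 2-thienyl member's reaction energy less the oxazol-2-yl member's, is what a formal exchange would cost or give: the 2-thienyl member's reaction forwards together with the oxazol-2-yl member's backwards.

As the level changes, the oxazol-2-yl member's reaction energy shifts by +2.2 kcal/mol, the 2-thienyl member's by +1.6 kcal/mol; the difference was +4.8 kcal/mol and becomes +4.2 kcal/mol: a change of 0.6 kcal/mol.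

The count for this class covers 570 pairs built from 377 reactions: a reaction energy shifts by 1.6 kcal/mol in the median, a difference by 1.1 kcal/mol (sizes only); eight in ten differences change by 2.0 kcal/mol at most; of 447 pairs with a lower member at B3LYP-D3(BJ)/def2-SVP, that member is still the lower at ωB97M-V/def2-TZVP in 417, the other one in 1, and the call is too close in 29; that count includes this pair.

Looking ahead to the next pair of this class, the difference at B3LYP-D3(BJ)/def2-SVP serves as the estimate at ωB97M-V/def2-TZVP, to within 2.0 kcal/mol eight times out of ten; in 417 of the 447 ranked pairs the lower member stays the same; single reaction energies are shifted more, but less than twice as much: 1.6 kcal/mol against 1.1 kcal/mol in the median; agreement between the two settings is counted; the accuracy of either level is a separate matter.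

This pair: a change of 0.6 kcal/mol in the difference, within the 2.0 kcal/mol that covers eight pairs in ten; the oxazol-2-yl member stays the lower member, at B3LYP-D3(BJ)/def2-SVP and at ωB97M-V/def2-TZVP.

How often such an estimate holds was counted on some computed cases of the class; for further cases it may hold less often.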